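`o1[cH:9][cH:4][cH:7][cH:6]1.CC[C:5](C)=[S:3]`

We start with the ring in which the bonds change: six atoms, and reading round the loop we meet C5, S3, C6, C7, C4 and C9. Four of them belong to the diene, furan, `o1[cH:9][cH:4][cH:7][cH:6]1`. The other two belong to the dienophile, the thioketone `CC[C:5](C)=[S:3]`. Let us write the whole reaction on the board: `o1[cH:9][cH:4][cH:7][cH:6]1.CC[C:5](C)=[S:3]>>CC[C@@:5]1(C)[C@@H:9]2O[C@@H:6]([CH:7]=[CH:4]2)[S:3]1`.

In the furan, C9 and C6 are the two carbons bonded to the ring oxygen, and C4 and C7 stand between them. In the thioketone, C5 carries a methyl group and an ethyl group and is double-bonded to S3. Now we read across the arrow. Two bonds form, C9-C5 and C6-S3. C5-S3 drops to a single bond. C9-C4 and C7-C6 drop to single bonds, and C4-C7 rises to a double bond. The oxygen stays bonded to C9 and C6, and in the product it bridges the new six-membered ring.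

Where is the fork, then? Both paths make the same two bonds, and we tell them apart by name alone: endo and exo, with the ethyl group as the reference group. The endo path ends at `CC[C@:5]1(C)[S:3][C@@H:6]2[CH:7]=[CH:4][C@H:9]1O2` and the exo path at `CC[C@:5]1(C)[S:3][C@H:6]2[CH:7]=[CH:4][C@@H:9]1O2`. We compare the two drawings and find the same atoms joined in the same way, with opposite drawn configurations at C9 and C6.

That leaves us with three open questions. Where along each path does the transition state stand? Do the two transition states differ in their new bonds or in their charges? And does one barrier lie below the other?

We need our terms in place before we talk about progress along a path: the bond orders are of Wiberg's kind, in the IAO basis and the charges are IAO charges, at B3LYP-D3(BJ)/def2-SVP. Next we draw two saddle points, one endo and one exo, each with the same ring of six atoms and with dashed lines for C9-C5 and C6-S3. Taking the question of position, we find that the transition state is central in both paths. Now we set the two optimised structures side by side on the board, and the two paths are about the same in the C9-C5 distance, the C6-S3 distance, the charge on C9, the charge on C6, the charge on C5 and the charge on S3, all at the transition state.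

On to the heights, and one convention carries them: the setting, unless another is named: electronic energy, ωB97M-V/def2-TZVP//B3LYP-D3(BJ)/def2-SVP, the gas phase, with a barrier measured from the separated molecules. For the two saddle points, The barrier in electronic energy above the separated molecules at ωB97M-V/def2-TZVP//B3LYP-D3(BJ)/def2-SVP in the gas phase on the exo path, 13.0 kcal/mol, and that on the endo path, 13.0 kcal/mol, are about the same. What gap do we write between the two paths? Here the barrier in electronic energy above the separated molecules at ωB97M-V/def2-TZVP//B3LYP-D3(BJ)/def2-SVP in the gas phase of the endo path and that of the exo path lie 0.0 kcal/mol apart, which counts as about the same. Turning to the verdict, the endo path and the exo path lie too close to name a winner.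

The right-hand side of the board still needs its energies, one for each of the two drawn products: the reaction energy in electronic energy between the separate, relaxed molecules of the two sides at ωB97M-V/def2-TZVP//B3LYP-D3(BJ)/def2-SVP in the gas phase on the exo path, -11.6 kcal/mol, and that on the endo path, -11.7 kcal/mol, are about the same. One last pair of barriers completes the board: the barrier in electronic energy above the separated molecules at B3LYP-D3(BJ)/def2-SVP in the gas phase on the exo path, 9.2 kcal/mol, and that on the endo path, 9.3 kcal/mol, are about the same.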